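Put yourself where the forecaster stood, class, with nothing in front of you but this drawing: `O=C(c1cccc([C:7]#[N+:4][S-:2])c1)C(F)(F)F.N#C[C:5]#[C:3]C#N>>N#C[c:5]1[c:7](-c2cccc(C(=O)C(F)(F)F)c2)[n:4][s:2][c:3]1C#N`. The forecaster pictured a linear dipole with C7 and S2 as its two ends. As drawn, from left to right, this step is a 1,3-dipolar cycloaddition of a nitrile sulfide to an alkyne. Partner A is `O=C(c1cccc([C:7]#[N+:4][S-:2])c1)C(F)(F)F`, which bears S2, N4 and C7, and partner B is `N#C[C:5]#[C:3]C#N`, which bears C3 and C5.

Take a moment to read the drawing for yourself. What is joined to what? In partner A, C7 carries an aryl ring, and that ring also bears a trifluoroacetyl group. C7 is triple-bonded to N4, N4 is joined to S2, and the formal charges sit as a plus on N4 and a minus on S2. In partner B, C3 and C5 share a triple bond, and each of them carries a cyano group. Which bonds have to form? C7-C5 and S2-C3. The drawn product is a five-membered ring.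

Before any number comes in, decide which of the two molecules you would call the giver. So where would the electrons come from? The forecaster reasoned that the sulfur end of partner A would be electron-rich and would carry the largest lobe of its highest occupied orbital. It argued that the two cyano groups should make partner B a very electron-poor molecule with a low-lying empty orbital. Donation from the dipole into the alkyne should then be the main interaction, and that should keep the barrier down. The forecaster judged that the trifluoroacetyl group would temper this donation only slightly.

What about the position of the saddle point? The forecaster expected a strongly exothermic step because a high-energy dipole would give way to the product ring. Such a step should reach its saddle point early, with both forming bonds still long. The forecaster expected S2-C3 to be the longer of the two contacts because sulfur is a larger atom. It guessed one figure for the barrier and one length each for C7-C5 and S2-C3, and it guessed an early transition state.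

Now for the calculation. Energies are given in electronic energy at ωB97M-V/def2-TZVP//B3LYP-D3(BJ)/def2-SVP in the gas phase, unless something else is named, and a barrier is counted from the separated molecules. The path has a single stage. How high is the climb? On the geometries optimised at B3LYP-D3(BJ)/def2-SVP, the saddle point's and those of the minima on both sides, the barrier in electronic energy above the separated molecules in the gas phase comes to 11.9 kcal/mol at B3LYP/6-31G(d), 5.7 kcal/mol at M06-2X/def2-TZVP, 5.1 kcal/mol at ωB97X-D/def2-SVP and 3.5 kcal/mol at ωB97M-V/def2-TZVP. The blind forecast of 9.5 kcal/mol for the barrier in electronic energy above the separated molecules at ωB97M-V/def2-TZVP//B3LYP-D3(BJ)/def2-SVP in the gas phase came out 6.0 kcal/mol too high. And the step as a whole? It carries a reaction energy of -89.3 kcal/mol in electronic energy between the separate, relaxed molecules of the two sides at ωB97M-V/def2-TZVP//B3LYP-D3(BJ)/def2-SVP in the gas phase.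

What does it cost to bring the two molecules into the shape of the saddle point? It takes 11.0 kcal/mol of electronic energy to distort partner A into its transition-state shape at B3LYP-D3(BJ)/def2-SVP in the gas phase. For the other molecule it takes 12.6 kcal/mol of electronic energy to distort partner B into its transition-state shape at B3LYP-D3(BJ)/def2-SVP in the gas phase. Set against those costs stands an electronic interaction energy of -21.8 kcal/mol between the two distorted partners at the transition state at B3LYP-D3(BJ)/def2-SVP in the gas phase.

Where do the frontier orbitals lie? Partner A has the HOMO of partner A at -6.1 eV at B3LYP-D3(BJ)/def2-SVP and the LUMO of partner A at -3.0 eV at B3LYP-D3(BJ)/def2-SVP. Partner B has the HOMO of partner B at -9.1 eV at B3LYP-D3(BJ)/def2-SVP and the LUMO of partner B at -3.3 eV at B3LYP-D3(BJ)/def2-SVP. The gap from the HOMO of partner B to the LUMO of partner A at B3LYP-D3(BJ)/def2-SVP, 6.1 eV, is larger than the gap from the HOMO of partner A to the LUMO of partner B at B3LYP-D3(BJ)/def2-SVP, 2.8 eV.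

Charge comes next, and the charges are IAO charges and the bond orders are of Wiberg's kind, in the IAO basis, at B3LYP-D3(BJ)/def2-SVP. Which way does it move on the way up? Partner A has given up 0.27 e of charge at the transition state, and partner B has taken up 0.27 e of charge at the transition state. Look at S2 for a moment: the path pairs a charge of -0.05 e on S2 at the reactant end of the path with a charge of 0.16 e on S2 at the transition state. Over on the other molecule, C5 shows a charge of -0.02 e on C5 at the reactant end of the path beside a charge of -0.09 e on C5 at the transition state.

Now the geometry of the saddle point. What separates C7 from C5 there? The optimised structure has C7-C5 at 2.42 Å, set beside C7-C5 at 1.45 Å at the product end of the path. The blind forecast of 2.30 Å for C7-C5 at the transition state came out 0.12 Å too short, which counts as a hit. And the sulfur contact? Here you find S2-C3 at 2.50 Å, set beside S2-C3 at 1.73 Å at the product end of the path. The blind forecast of 2.45 Å for S2-C3 at the transition state came out 0.05 Å too short, which counts as a hit.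

One question remains: how far have the bonds come? The saddle point has C7-C5 with a bond order of 0.19 and S2-C3 with a bond order of 0.30. The two bonds that start out as triple bonds stand at C7-N4 with a bond order of 2.20 and C5-C3 with a bond order of 2.25. C7-C5 has covered 15% of the way to its product bond order, and S2-C3 has covered 25% of the way to its product bond order. The structure as a whole has a synchronicity of 0.77 at the transition state. The two forming bonds have made 20% of their change in bond order on average at the transition state. The blind forecast that the transition state would be early holds: this is an early transition state.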